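`CC(=O)OC[N+:9]([BH-:7](C)C)=[CH2:2]>>CC(=O)OC[N:9]([B:7](C)C)[CH3:2]`

`C[BH-:7](C)[N+:9](C(F)(F)F)=[CH2:2]>>C[B:7](C)[N:9](C(F)(F)F)[CH3:2]`

The two reactions shown share their class: either one, taken from left to right as drawn, is a hydride shift from boron to carbon in the Lewis adduct of a borane and an imine.

The single change between the two structures is the group on N9: the acetoxymethyl member carries an acetoxymethyl group there, the trifluoromethyl member a trifluoromethyl group. On the left-hand side of each reaction stands one molecule with two formal charges, positive on N9 and negative on B7. In it, B7 bears H7 and two methyl groups and is bonded to N9, and N9 is joined to the methylene carbon C2 by a double bond. On the right-hand side stands one neutral molecule, in which B7 is bonded to two methyl groups and N9, and C2, now a methyl group on N9, holds the former H7. In both reactions the H7-C2 bond is new on the right-hand side and the B7-H7 bond is gone. C2-N9 drops to a single bond. On each side, the group that differs is bonded through its carbon directly to N9, an atom whose bonds change, with C2 and B7 as its neighbours. The ester part of the acetoxymethyl group lies further off, beyond that group's methylene carbon.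

Reaction energies are ranked with their signs, the more negative being the lower, and not ranked at 1.0 kcal/mol or less apart; a reaction energy is, for both members, the difference between the reactant and the product, each at its lowest located minimum, left-hand side subtracted from right-hand side; the four reaction energies are electronic energies, computed for the gas phase; at neither level is a structure relaxed again: reactants and products stand as optimised at B3LYP-D3(BJ)/def2-SVP.

The acetoxymethyl member has a reaction energy of -39.4 kcal/mol at M06-2X/def2-TZVP, the trifluoromethyl member one of -48.6 kcal/mol, so that the trifluoromethyl member lies 9.2 kcal/mol lower.

The acetoxymethyl member's reaction energy at ωB97M-V/def2-TZVP amounts to -39.5 kcal/mol, the trifluoromethyl member's to -48.0 kcal/mol: the trifluoromethyl member is lower in reaction energy by 8.5 kcal/mol.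

The trifluoromethyl member's reaction energy less the acetoxymethyl member's equals the energy of an exchange on paper, in which the trifluoromethyl member's reaction runs forwards and the acetoxymethyl member's backwards.

The shifts from M06-2X/def2-TZVP to ωB97M-V/def2-TZVP are -0.1 kcal/mol (the acetoxymethyl member) and +0.6 kcal/mol (the trifluoromethyl member); the difference was -9.2 kcal/mol and becomes -8.5 kcal/mol: a change of 0.7 kcal/mol.

The count for this class covers 130 pairs built from 95 reactions: one reaction energy shifts by 0.6 kcal/mol and a pair's difference by 0.2 kcal/mol (median sizes); in eight pairs out of ten the difference changes by 0.4 kcal/mol at most; a lower member can be named at M06-2X/def2-TZVP in 90 pairs: at ωB97M-V/def2-TZVP the same member is lower in 83, the other in none, and the call is too close in 7; the pairs counted for the class include this pair.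

If a further pair from the class is to be judged, estimate the difference at ωB97M-V/def2-TZVP by the one at M06-2X/def2-TZVP; eight times out of ten the two lie within 0.4 kcal/mol; in 83 of the 90 ranked pairs the lower member stays the same; single reaction energies are shifted at least twice as much, 0.6 kcal/mol against 0.2 kcal/mol in the median; the counts compare one setting with the other and give no verdict on either level.

In this pair the difference changes by 0.7 kcal/mol, outside the rule's 0.4 kcal/mol; the ranking is the same both times: the trifluoromethyl member lies lower at M06-2X/def2-TZVP and at ωB97M-V/def2-TZVP.

How often such an estimate holds was counted on some computed cases of the class; for further cases it may hold less often.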